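Question: for the addition of `[NH2:8]/[N:9]=[N:6]/O` to `[CH2:3]=[CH2:7]`, how high is the barrier, how long are the two bonds to the moving hydrogen at the saddle point, and where along the path does that saddle point lie?

On seeing the structures, the forecaster thought of an addition across the double bond through a cramped cyclic array. To the forecaster, this would be an uncomfortable way to hand over a hydrogen. The forecaster reasoned that the alkene carries no substituent to support charge building up on C7, and that nothing would make C3 a willing acceptor of hydrogen. It reasoned further that the amino hydrogen would be a poor one to give away, since that hydrogen was thought to lack acidity. The barrier was therefore expected to lie above what ordinary pericyclic additions need. The forecaster pictured the product as a charge-separated species, and it reasoned that such a product should cost energy to make. The forecaster concluded that the saddle point would sit toward the product side. The hydrogen was expected to be already on its way to carbon there, with the bond to nitrogen stretched.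

Now the structures as drawn, with names for the two molecules: partner A is `[NH2:8]/[N:9]=[N:6]/O`, which bears H8, N6, N8 and N9, and partner B is `[CH2:3]=[CH2:7]`, which bears C3 and C7. The whole change is `[CH2:3]=[CH2:7].O/[N:6]=[N:9]/[NH2:8]>>[H]/[O+]=[N:6]/[N:9]([CH2:7][CH3:3])[NH-:8]`. H8 leaves N8, so N8-H8 breaks. H8-C3 forms, and N9-C7 forms as well. The product `[H]/[O+]=[N:6]/[N:9]([NH-:8])[CH2:7][CH3:3]` bears an ethyl group on N9, a formal negative charge on N8 and a formal positive charge on oxygen. At the saddle point the reacting atoms C3, C7, N9, N8 and H8 make up a ring of five atoms.

The geometry comes before any energy. On the carbon side of the moving hydrogen, the optimised saddle point has H8-C3 measuring 1.39 Å at the transition state, against H8-C3 measuring 1.10 Å at the product end of the path. For this contact, the blind forecast of 1.40 Å for H8-C3 at the transition state came out 0.01 Å too long, which counts as a hit. The nitrogen side of the same hydrogen begins with N8-H8 measuring 1.02 Å at the reactant end of the path, and the saddle point shows N8-H8 measuring 1.31 Å at the transition state. The forecast of 1.30 Å for N8-H8 came out 0.01 Å too short, which counts as a hit. The remaining new bond appears as N9-C7 measuring 2.00 Å. The motion across the saddle is marked by a single imaginary frequency of 1412i cm-1.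

The height of the saddle point needs a convention: what follows is electronic energy at M06-2X/def2-TZVP on geometries from B3LYP-D3(BJ)/def2-SVP in the gas phase wherever nothing else is named, with each barrier counted from the complex of the two partners. Counted from the separated molecules, a decomposition is available: the 43.3 kcal/mol of electronic energy to distort partner A, the 12.1 kcal/mol of electronic energy to distort partner B and the electronic interaction energy of -27.0 kcal/mol between them add up to the barrier of 28.4 kcal/mol in electronic energy above the separated molecules at B3LYP-D3(BJ)/def2-SVP in the gas phase. The calculation then finds a 40.6 kcal/mol barrier in electronic energy above the complex of the two partners at M06-2X/def2-TZVP//B3LYP-D3(BJ)/def2-SVP in the gas phase. As to this height, the blind forecast of 42.0 kcal/mol for the barrier in electronic energy above the complex of the two partners at M06-2X/def2-TZVP//B3LYP-D3(BJ)/def2-SVP in the gas phase came out 1.4 kcal/mol too high, which counts as a hit. The two ends of the path are separated by a 1.5 kcal/mol reaction energy in electronic energy between the minima at the two ends of the path at M06-2X/def2-TZVP//B3LYP-D3(BJ)/def2-SVP in the gas phase.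

What remains is the place of the saddle point along the path, which is a matter of bond orders; the bond orders are of Wiberg's kind, in the IAO basis and the charges are IAO charges, at B3LYP-D3(BJ)/def2-SVP. For the hydrogen and carbon, H8-C3 has covered 45% of the way to its product bond order at the transition state, and N9-C7 has covered 44% of the way to its product bond order. For the bond that is given up, N8-H8 has covered 49% of the way to its product bond order. Over all of them, the three forming and breaking bonds have made 46% of their change in bond order on average. On the position, the blind forecast that the transition state would be late does not hold: the saddle point is central.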